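`CC/[C:5]([CH2:4]C)=[O+:2]/[O-:6]`

The bond to be made is H4-O6 and the bond to be broken is H4-C4, in the reaction `CC/[C:5]([CH2:4]C)=[O+:2]/[O-:6]>>CC/[C:5](=[CH:4]/C)[O:2][OH:6]`. The step drawn here, read from left to right, is a 1,4-shift of a hydrogen from the syn alkyl group of a carbonyl oxide to its end oxygen.

What is the reactant? It is a carbonyl oxide with two ethyl groups on C5. C5 is double-bonded to O2, which carries the formal positive charge, and O2 is bonded to O6, which carries the formal negative charge.

Where does the hydrogen start? C4 is the methylene carbon of one ethyl group: it is bonded to C5 and bears H4, a second hydrogen and the methyl group.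

What is new in the product? The product is an alkenyl hydroperoxide: C4-C5 rises to a double bond and C5-O2 drops to a single bond. O6 bears the former H4, C4 bears one hydrogen and the methyl group, and the formal charges are gone.

Barriers from the reactant at its lowest located minimum, in electronic energy, in the gas phase, on geometries optimised at B3LYP-D3(BJ)/def2-SVP. This step's barrier reads 20.2 kcal/mol at M06-2X/def2-TZVP and 19.2 kcal/mol at ωB97M-V/def2-TZVP, a move by -1.0 kcal/mol. Of its class 52 steps are computed alike: for them that move has a median of -1.0 kcal/mol, and eight of ten lie between -1.2 kcal/mol and -0.7 kcal/mol: this step lies inside that span. What carries over to a next step computed alike is the barrier at M06-2X/def2-TZVP plus the class's median, with an allowance of 0.3 kcal/mol, as an estimate of the barrier at ωB97M-V/def2-TZVP: eight of ten or more of the counted steps lay inside. With nothing added this step's barriers at M06-2X/def2-TZVP and at ωB97M-V/def2-TZVP lie 1.0 kcal/mol apart; once the median is added the distance is 0.0 kcal/mol (the sum: 19.2 kcal/mol): within the allowance. This step is one of the 52 steps counted.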